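`OC1[CH2:8][CH:6]1[OH:1].C[C:7]#[CH:3]`

Student: How high is the barrier of this step, and how much does the number depend on the level at which it is evaluated?

Tutor: Start with the ring of six reacting atoms at the saddle point: O1, H1, C3, C7, C8 and C6. Go round it with the two molecules in mind, the cyclopropanediol `OC1[CH2:8][CH:6]1[OH:1]` and propyne `C[C:7]#[CH:3]`. H1 sits on O1, and O1 sits on the ring carbon C6, whose neighbour in the three-membered ring is the methylene C8. The alkyne brings C7, which carries the methyl group, and the terminal C3. In the product `C[C:7](=[CH2:3])[CH2:8]C(O)[CH:6]=[O:1]` the bond C8-C7 forms and the bond C3-H1 forms. To pay for these, O1-H1 breaks and C8-C6 breaks, which opens the small ring. C6-O1 rises to a double bond, giving the aldehyde, and C7-C3 goes from a triple bond as drawn to a double bond as drawn.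

The saddle point and the minima on both sides were optimised at B3LYP-D3(BJ)/def2-SVP; the other two levels are single points on those geometries. Before any energy, the convention: barriers are counted from the separated molecules; unless something else is named they are given in electronic energy, in the gas phase, at B3LYP-D3(BJ)/def2-SVP.

What does a change of level do to the barrier, and in which direction? The calculation gives the shifts one level at a time. Going from B3LYP-D3(BJ)/def2-SVP to M06-2X/def2-TZVP//B3LYP-D3(BJ)/def2-SVP, in electronic energy in the gas phase, raises the barrier, counted from the separated molecules, by 11.0 kcal/mol. Next, going from B3LYP-D3(BJ)/def2-SVP to ωB97M-V/def2-TZVP//B3LYP-D3(BJ)/def2-SVP, in electronic energy in the gas phase, raises the barrier, counted from the separated molecules, by 9.3 kcal/mol.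

And how high does the barrier then stand at each of the three levels? According to the calculation, the barrier in electronic energy above the separated molecules in the gas phase, always with the saddle point and the minima on both sides as optimised at B3LYP-D3(BJ)/def2-SVP, comes to 30.6 kcal/mol at B3LYP-D3(BJ)/def2-SVP, 41.6 kcal/mol at M06-2X/def2-TZVP and 39.9 kcal/mol at ωB97M-V/def2-TZVP.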